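`CCC[N:6]([CH:3]=[O:1])[Si:9](C)(C)C`

N6 carries three groups as drawn: a propyl chain, a formyl group through C3, and a trimethylsilyl group through Si9. C3 holds a double bond to O1 and one hydrogen, and O1 has no other partner. The reaction as drawn is `CCC[N:6]([CH:3]=[O:1])[Si:9](C)(C)C>>CCC/[N:6]=[CH:3]/[O:1][Si:9](C)(C)C`. On the right-hand side Si9 sits on O1, and N6 is joined to C3 by a double bond. Si9-O1 forms and Si9-N6 breaks, while N6-C3 rises to a double bond and C3-O1 drops to a single bond. As drawn, from left to right, this step is a 1,3-shift of a silyl group from nitrogen to oxygen.

From these structures the forecaster reasoned that silicon could bridge N6 and O1 at once. It reasoned that silicon would expand its coordination sphere, so the silyl group would have no need to detach before attaching. The forecaster expected one concerted stage through a single transition state with pentacoordinate silicon. Silicon was expected to gain a partner before losing one, so Si9-O1 should change ahead of Si9-N6. The forecaster judged that the product would be roughly comparable in stability to the reactant, so the transition state should sit near the middle of the path. The forecaster thought that the bridging would raise the barrier, but the affinity of silicon for oxygen should keep it from being high.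

Two conventions come before any number. Unless something else is named, barriers are counted from the minimum at the reactant end of the path and given in electronic energy, in the gas phase, at B3LYP-D3(BJ)/def2-SVP. In what comes next, by bond order is meant the Wiberg bond order in the IAO basis.

Where does the transition state lie? The transition state comes at 43% of the stretch of the path in which the bonds change. For Si9 and its two partners, O1 and N6, once 43% of the stretch of the path in which the bonds change lies behind, the electronic energy at B3LYP-D3(BJ)/def2-SVP in the gas phase has come to 21.3 kcal/mol above the minimum at the reactant end of the path; Si9-O1 measures 1.99 Å (bond order 0.41), Si9-N6 measures 2.09 Å (0.43).

Is that saddle early, central or late? The blind forecast that the transition state would be central holds: at the transition state the two forming and breaking bonds stand, on average, at 51% of their change in bond order; under 40% counts as early and over 60% as late, so it is central; the per cent of the stretch measures something else, the place on the way.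

How high is the saddle? The calculation gives a barrier of 18.6 kcal/mol at ωB97M-V/def2-TZVP//B3LYP-D3(BJ)/def2-SVP in the gas phase, in electronic energy, above the minimum at the reactant end of the path. The calculation also finds a barrier of 21.3 kcal/mol at B3LYP-D3(BJ)/def2-SVP in the gas phase, in electronic energy, above the minimum at the reactant end of the path. The blind forecast of 26.0 kcal/mol for the barrier in electronic energy above the minimum at the reactant end of the path at B3LYP-D3(BJ)/def2-SVP in the gas phase came out 4.7 kcal/mol too high.

Do Si9-O1 and Si9-N6 change together or one after the other? The blind forecast that Si9-O1 would change before Si9-N6 along the path stays open: the calculation does not settle it.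

Does the path run in a single stage? The forecast that the path would run in one stage holds: the path has a single stage.

For Si9-O1 and Si9-N6 once more, once 99% of the stretch of the path in which the bonds change lies behind, the electronic energy at B3LYP-D3(BJ)/def2-SVP in the gas phase has come to 9.3 kcal/mol above the minimum at the reactant end of the path; Si9-O1 measures 1.76 Å (bond order 0.67), Si9-N6 measures 2.67 Å (0.08). From the point at 99% of that stretch the energy has 4.9 kcal/mol yet to fall to the minimum at the product end of the path. The step comes with a 4.4 kcal/mol reaction energy at B3LYP-D3(BJ)/def2-SVP in the gas phase, in electronic energy, between the minima at the two ends of the path.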